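`[CH2:3]=[N+:8]=[N-:7].C/[CH:9]=[CH:4]/C`

Which groups sit on the reacting atoms? One partner is diazomethane. Its carbon, C3, carries two hydrogens and no other substituent, and it is doubly bonded to N8, which is doubly bonded in turn to the terminal N7. As drawn, N8 bears a formal positive charge and N7 a formal negative one. The other partner is a trans alkene: C9 and C4 are joined by a double bond, and each of them carries one methyl group and one hydrogen. Both alkene carbons thus bear the same pair of groups.

What does the reaction join to what? It is drawn as `[CH2:3]=[N+:8]=[N-:7].C/[CH:9]=[CH:4]/C>>C[C@H:9]1[CH2:3][N:8]=[N:7][C@@H:4]1C`. C3 of the diazo unit goes to C9 of the alkene, and its far end, N7, goes to C4.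

Which bonds change as drawn? Two bonds form: C3-C9 and N7-C4. C3-N8 drops to a single bond, and C9-C4 drops to a single bond as well. N8-N7 is drawn double on both sides of the arrow. No atom leaves, so the two partners become one molecule.

What does that molecule look like? The product `C[C@H:9]1[CH2:3][N:8]=[N:7][C@@H:4]1C` is a five-membered ring of three carbons and two nitrogens. C3 is now a methylene group between C9 and N8, and the two nitrogens stand next to each other, joined by the double bond. The formal charges of the diazo unit are gone from the drawing. C9 and C4 are neighbours in the ring, each still with its methyl group, and each is drawn as a stereocentre with a defined configuration.

What lies between the two sides? The step passes through one transition state, at which the reacting atoms form a ring of five atoms: C3, N8, N7, C4 and C9.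

How high is that saddle point? No structure was relaxed in a solvent: each number there rests on single points at the gas-phase geometries and is set against the gas phase; energies are electronic, at B3LYP-D3(BJ)/def2-SVP, the barrier counted from the complex of the two partners; 0.5 kcal/mol or less counts as about the same. The calculation gives this step a barrier of 19.4 kcal/mol in the gas phase. The conductor-like model raises the barrier by 0.1 kcal/mol in acetonitrile and raises it by 0.1 kcal/mol in toluene: both count as about the same as in the gas phase. SMD lowers the barrier by 0.6 kcal/mol in acetonitrile and lowers it by 0.4 kcal/mol in toluene: the second counts as about the same as in the gas phase. Between the conductor-like model and SMD the barrier differs most for acetonitrile: by 0.7 kcal/mol, SMD's being the lower.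

Charges are IAO charges. The labelled atoms are C3, N8 and N7 of the diazo unit and C9 and C4 of the alkene: C3-C9 and N7-C4 form between them, C3-N8 and C9-C4 drop to single bonds, and N8-N7 is drawn double on both sides. The labelled atoms bear 0.26 e less charge, whatever its sign, at the transition state than at the reactant end of the path. Take 100 steps computed alike whose labelled atoms bear over 0.10 e less charge, signs aside, at the transition state: acetonitrile in the conductor-like model lowers the barrier in 31 of them, leaves it about the same in 36 and raises it in 33; this step is among the 36 with about the same barrier; in SMD acetonitrile lowers this step's barrier.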